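Student: When fluoride displaces bromide from bromomethane, what does the molecule look like along the way, and how high is the hill?

Let us begin at the reactant end, where every bond is still as drawn. There are two species: the anion `[F-:6]`, a single atom carrying the negative charge, and `[CH3:7][Br:1]`, in which the carbon C7 holds three hydrogens and the bromine Br1. On the product side stand `[F:6][CH3:7]` and `[Br-:1]`. Comparing the two sides, only two bonds are involved. F6-C7 forms. C7-Br1 breaks. The three bonds from C7 to hydrogen are drawn the same on both sides, and the negative charge, which starts on F6, ends on Br1.

That leaves several things open, and I will put them as questions. Where do the atoms stand at the start of the stretch in which the bonds change, and what is the energy there? Where on that stretch does the transition state lie, and how high is it? Do the two bonds change in one go or in separate stages? And how do things stand at the product end?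

Two conventions are needed for what comes. On the energies: energies are given in electronic energy at B3LYP-D3(BJ)/ma-def2-SVP (no p functions on hydrogen) in a conductor-like polarizable continuum model of acetonitrile, unless something else is named, and a barrier is counted from the complex of the two partners; the geometries were optimised in that medium too. On the other measure we will read: the bond orders are of Wiberg's kind, in the IAO basis.

Now look at the two distances around C7 near the reactant end of the stretch. The calculation gives that at 3% of the stretch of the path in which the bonds change the electronic energy at B3LYP-D3(BJ)/ma-def2-SVP (no p functions on hydrogen) in a conductor-like polarizable continuum model of acetonitrile is 3.6 kcal/mol above the complex of the two partners, with F6-C7 at 2.51 Å (bond order 0.05), C7-Br1 at 2.00 Å (0.93).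

The next thing to look for is the top of the hill. According to the calculation, the transition state lies at 43% of the stretch of the path in which the bonds change. The verdict that goes with this is that judged by how far the bond changes have come, the transition state is early.

How high is that top? For the climb the calculation gives a barrier of 10.4 kcal/mol in electronic energy above the complex of the two partners at B3LYP-D3(BJ)/ma-def2-SVP (no p functions on hydrogen) in a conductor-like polarizable continuum model of acetonitrile. A second treatment of the energy on the same geometries gives a barrier of 8.6 kcal/mol in electronic energy above the complex of the two partners at ωB97M-V/def2-TZVP//B3LYP-D3(BJ)/ma-def2-SVP (no p functions on hydrogen) in a conductor-like polarizable continuum model of acetonitrile.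

Then the question of stages. The calculation finds that along the path the bonds change in one stage. For each bond you can also ask where its own midpoint falls. For the bond to fluorine, F6-C7 is half changed at 57% of the stretch of the path in which the bonds change. For the bond to bromine, C7-Br1 is half changed at 50% of that stretch.

Last, go to the product end and look at the same two distances around C7 and at the energy. There the calculation gives that at 98% of the stretch of the path in which the bonds change the electronic energy at B3LYP-D3(BJ)/ma-def2-SVP (no p functions on hydrogen) in a conductor-like polarizable continuum model of acetonitrile is -13.1 kcal/mol above the complex of the two partners, with F6-C7 at 1.43 Å (bond order 0.81), C7-Br1 at 2.85 Å (0.06).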